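How does a peracid put an oxygen onto this fluorinated ring, and how much does the barrier of that step depend on the way it is calculated?

Start with what sits on the reacting atoms in the reaction as drawn, `O=C1C=CC(=O)[CH:4]=[C:6]1F.C[C:5](=[O:8])[O:1][OH:7]>>O=C1C=CC(=O)[C@H:4]2[C@:6]1(F)[O:7]2.C[C:5]([OH:8])=[O:1]`.

As drawn, from left to right, this step is an epoxidation of an alkene by a peracid (the Prilezhaev reaction).

The ring of `O=C1C=CC(=O)[C:6](F)=[CH:4]1` has six carbons, and two of them, opposite each other, are carbonyl carbons. The reacting double bond is C6-C4. C6 bears the fluorine and C4 bears a hydrogen, so the two ends of that double bond differ. Each of these two carbons has a carbonyl carbon as its other ring neighbour. The ring holds a second carbon-carbon double bond, whose carbons bear hydrogen, and that bond stays as drawn.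

Now the partner, `C[C:5](=[O:8])[O:1][OH:7]`. C5 bears a methyl group, the double-bonded O8 and the single-bonded O1. O1 is joined to O7, and O7 bears H7.

O7 is the oxygen that passes to the ring: C6-O7 forms, C4-O7 forms, and C6-C4 drops to a single bond. On the peracid side, O7-O1 breaks and O7-H7 breaks. H7 passes to O8, where H7-O8 forms. C5-O8 drops to a single bond, and O1-C5 rises to a double bond.

What is new in `O=C1C=CC(=O)[C@@:6]2(F)[O:7][C@@H:4]12` is a three-membered epoxide ring fused to the six-membered ring. C6 now bears O7 beside its fluorine, and C4 bears O7 beside its hydrogen. The other product, `CC(=O)O`, is acetic acid.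

Both barriers are electronic energies in the gas phase, counted from the separated molecules, on geometries from B3LYP-D3(BJ)/def2-SVP.

-4.2 kcal/mol: by so much this step's barrier moves from M06-2X/def2-TZVP, 34.6 kcal/mol, to ωB97M-V/def2-TZVP, 30.4 kcal/mol.

The 149 steps of its class computed alike show -3.9 kcal/mol in the median for that change, eight of ten between -4.4 kcal/mol and -3.1 kcal/mol: this step lies inside that span.

The barrier at M06-2X/def2-TZVP with the class's median added came within 0.8 kcal/mol of the barrier at ωB97M-V/def2-TZVP in eight of ten or more of these steps: allow for as much on a next step of the class.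

For this step the sum is 30.7 kcal/mol and the barrier at ωB97M-V/def2-TZVP 30.4 kcal/mol: 0.3 kcal/mol apart, within the allowance.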